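`N#CC[C:4](CC#N)=[S+:7][O-:3].FC(F)(F)OC[C:6]#[CH:5]`

Two cyanomethyl groups sit on C4 of `N#CC[C:4](CC#N)=[S+:7][O-:3]`, and C4 is double-bonded to the positively charged S7, which carries the negatively charged O3. In `FC(F)(F)OC[C:6]#[CH:5]` the triple bond joins the terminal C5, which bears hydrogen, to C6, which bears a methylene group with a trifluoromethoxy group on it. The step as drawn is `N#CC[C:4](CC#N)=[S+:7][O-:3].FC(F)(F)OC[C:6]#[CH:5]>>N#CC[C:4]1(CC#N)[S:7][O:3][CH:5]=[C:6]1COC(F)(F)F`. As drawn, from left to right, this step is a 1,3-dipolar cycloaddition of a sulfine (a thiocarbonyl oxide) to an alkyne. Two bonds form, C4-C6 and O3-C5, and the product holds C4, S7, O3, C5 and C6 in a ring of five atoms, in which C4-S7 drops to a single bond and C5-C6 to a double bond.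

How high is the saddle point of this step? Does that height stay put when the kind of energy changes, and from which zero is it to be counted? Where does the step end?

One convention comes first: unless something else is named, barriers are counted from the separated molecules and given in electronic energy, in the gas phase, at ωB97M-V/def2-TZVP//B3LYP-D3(BJ)/def2-SVP. On that footing the calculation finds a barrier of 21.3 kcal/mol above the separated molecules, in electronic energy at ωB97M-V/def2-TZVP//B3LYP-D3(BJ)/def2-SVP in the gas phase. Turning to the vibrational corrections, the step has a barrier of 22.2 kcal/mol above the separated molecules, in electronic energy with zero-point energy at ωB97M-V/def2-TZVP//B3LYP-D3(BJ)/def2-SVP in the gas phase. The next value in the sequence is a barrier of 21.8 kcal/mol above the separated molecules, in enthalpy at ωB97M-V/def2-TZVP//B3LYP-D3(BJ)/def2-SVP in the gas phase. The passage to free energy gives a barrier of 36.1 kcal/mol above the separated molecules, in free energy (harmonic, 1 atm) at ωB97M-V/def2-TZVP//B3LYP-D3(BJ)/def2-SVP in the gas phase. The treatment of low modes after Grimme gives each vibration an entropy between that of a harmonic oscillator and that of a free rotor, closer to the rotor the softer the vibration, while zero-point energy and enthalpy stay harmonic. Under that treatment the saddle point carries a barrier of 36.9 kcal/mol above the separated molecules, in free energy (low modes after Grimme, 1 atm) at ωB97M-V/def2-TZVP//B3LYP-D3(BJ)/def2-SVP in the gas phase. The standard state remains to be varied. With harmonic vibrations, that change leaves a barrier of 34.2 kcal/mol above the separated molecules, in free energy (harmonic, 1 M) at ωB97M-V/def2-TZVP//B3LYP-D3(BJ)/def2-SVP in the gas phase. With the low modes treated after Grimme, it leaves a barrier of 35.0 kcal/mol above the separated molecules, in free energy (low modes after Grimme, 1 M) at ωB97M-V/def2-TZVP//B3LYP-D3(BJ)/def2-SVP in the gas phase.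

Every value so far starts from the separated molecules. The two partners also form a complex, the minimum at the reactant end of the path, and this gives a second zero. Counted from it, the calculation has a barrier of 28.9 kcal/mol above the complex of the two partners, in electronic energy at ωB97M-V/def2-TZVP//B3LYP-D3(BJ)/def2-SVP in the gas phase. In free energy the same zero yields a barrier of 32.0 kcal/mol above the complex of the two partners, in free energy (harmonic, 1 M) at ωB97M-V/def2-TZVP//B3LYP-D3(BJ)/def2-SVP in the gas phase. Counted from the complex of the two partners the barrier in electronic energy at B3LYP-D3(BJ)/def2-SVP in the gas phase is 12.2 kcal/mol higher than counted from the separated molecules. The depth of the complex is no sharp number here: in a double-zeta basis close partners borrow each other's basis functions, and that lowers both the complex and the transition state by a few kcal/mol against the separated molecules.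

That leaves the end of the path. The step has a reaction energy of -56.8 kcal/mol between the minima at the two ends of the path, in electronic energy at B3LYP-D3(BJ)/def2-SVP in the gas phase. The step also shows a reaction energy of -48.8 kcal/mol between the minima at the two ends of the path, in electronic energy at ωB97M-V/def2-TZVP//B3LYP-D3(BJ)/def2-SVP in the gas phase.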